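Start with the drawing of the methyl member: `C[C:6]([CH:8]=[CH2:3])=[CH2:4].C[N:2]=[O:1]>>C[C:6]1=[CH:8][CH2:3][N:2](C)[O:1][CH2:4]1`. The diene `[CH2:3]=[CH:8][C:6](=[CH2:4])C` meets the nitroso molecule `C[N:2]=[O:1]`. Two bonds form, C3-N2 and C4-O1, and a ring of six atoms closes. In the drawing C3-C8 and C6-C4 drop to single bonds, N2-O1 drops to a single bond, and C8-C6 rises to a double bond.

The one change sits on C6, which carries a methyl group here and an acetyl group in the other member, the diene `[CH2:3]=[CH:8][C:6](=[CH2:4])C(C)=O`. C6 takes no new bond to the nitroso molecule. It stands next to C4, which takes O1, and next to C8. C3 is bonded to C8 and stands two bonds from C6. N2 carries a methyl group in both members.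

What should that change do to the barrier? The forecaster reasoned that the nitroso group would be an electron-poor acceptor, and that the donor character of the diene should govern the reaction. It reasoned that a richer diene would meet the nitroso group with a closer orbital match. A methyl group on C6 was thought to be a mild donor that should raise the occupied orbital of the diene. An acetyl group in that position should pull density out of the diene and lower its donor orbital, and the forecaster pictured an acceptor meeting an acceptor. The forecaster concluded that the methyl member would have the lower barrier, and that the gap would be moderate.

Energies are given in electronic energy at ωB97M-V/def2-TZVP//B3LYP-D3(BJ)/def2-SVP in the gas phase, unless something else is named, and a barrier is counted from the separated molecules. The blind forecast that the methyl member would have the lower barrier does not hold: the barrier in electronic energy above the separated molecules at ωB97M-V/def2-TZVP//B3LYP-D3(BJ)/def2-SVP in the gas phase for the acetyl member, 17.9 kcal/mol, is lower than that for the methyl member, 22.5 kcal/mol. On the size of the gap, the blind forecast of 2.5 kcal/mol for the gap by which the methyl member would lie below the other, both barriers taken in electronic energy above the separated molecules at ωB97M-V/def2-TZVP//B3LYP-D3(BJ)/def2-SVP in the gas phase, came out 7.1 kcal/mol too large. Between the two members, the barrier in electronic energy above the separated molecules at ωB97M-V/def2-TZVP//B3LYP-D3(BJ)/def2-SVP in the gas phase of the acetyl member lies 4.6 kcal/mol below that of the methyl member.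

What do the two transition states look like? By bond order is meant the Wiberg bond order in the IAO basis, by charge the IAO charge, at B3LYP-D3(BJ)/def2-SVP. The group stands next to C4. The bond to ask about is C4-O1. C4-O1 at the transition state of the methyl member, 2.25 Å, is longer than that bond at the transition state of the acetyl member, 2.17 Å. Then comes C3-N2, at the other end of the diene: the optimised structures have a C3-N2 distance of 1.95 Å at the transition state of the methyl member and a C3-N2 distance of 1.98 Å at the transition state of the acetyl member.

How do the two forming bonds stand against each other within the methyl member? At the transition state of the methyl member, C3-N2 is further along than C4-O1. Along the whole path, the transition state is early in both members.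

What charge sits on the reacting atoms? At C4, the charge on C4 at the transition state of the acetyl member, -0.21 e, is more positive than that at the transition state of the methyl member, -0.24 e. Elsewhere in the forming ring, the two members are about the same in the charge on C3, the charge on N2 and the charge on O1, all at the transition state.

Where does the step end? At the products, the reaction energy in electronic energy between the separate, relaxed molecules of the two sides at ωB97M-V/def2-TZVP//B3LYP-D3(BJ)/def2-SVP in the gas phase for the methyl member, -35.8 kcal/mol, is higher than that for the acetyl member, -40.5 kcal/mol.

Does the distance at C4 go along with the barrier in this pair?

In this pair the lower barrier in electronic energy above the separated molecules at ωB97M-V/def2-TZVP//B3LYP-D3(BJ)/def2-SVP in the gas phase goes with the shorter C4-O1 distance at the transition state.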